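Read as drawn, the azide `C[Si](C)(C)[N:7]=[N+:8]=[N-:6]` carries a trimethylsilyl group on N7, while N6 at the other end of the three-nitrogen chain bears nothing beyond its formal negative charge. N8, formally positive, lies between them. The alkene `C[C:2](C#N)=[CH2:3]` is just as uneven: C2 holds a methyl group and a cyano group, and C3 is a plain methylene end. Each partner therefore has one substituted and one unsubstituted reacting terminus, and the two can be joined in two ways.

On the path named substituted carbon at terminal nitrogen, N6-C2 forms and N7-C3 forms, giving `C[C@:2]1(C#N)[CH2:3][N:7]([Si](C)(C)C)[N:8]=[N:6]1`. On the path named substituted carbon at substituted nitrogen, N7-C2 forms and N6-C3 forms, giving `C[C@@]1(C#N)CN=NN1[Si](C)(C)C`. Either way the reacting atoms close a ring of five atoms at the transition state.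

From the structures alone, the forecaster reasoned that the cyano group should make the alkene the electron-accepting partner and the azide the donating one. It mistakenly reasoned that the filled orbital of the azide would be concentrated on the unsubstituted nitrogen, though in an azide that orbital is largest on the substituted one; it also reasoned that the empty orbital of the alkene would be largest on the methylene carbon. Joining the two ends it had picked would place the silylated nitrogen on the substituted carbon. The forecaster expected that this pairing would have the lower barrier. It thought that the close approach of the silyl group to the methyl and cyano groups would take back part of the advantage, and that the gap should stay small.

Before any energy is quoted, the convention: what follows is electronic energy at ωB97M-V/def2-TZVP on geometries from B3LYP-D3(BJ)/def2-SVP in the gas phase wherever nothing else is named, with each barrier counted from the separated molecules. On the ordering of the two barriers, the blind forecast that the substituted carbon at substituted nitrogen path would have the lower barrier holds: the barrier in electronic energy above the separated molecules at ωB97M-V/def2-TZVP//B3LYP-D3(BJ)/def2-SVP in the gas phase on the substituted carbon at terminal nitrogen path, 21.9 kcal/mol, is higher than that on the substituted carbon at substituted nitrogen path, 20.8 kcal/mol. The blind forecast of 2.0 kcal/mol for the gap by which the substituted carbon at substituted nitrogen path would lie below the other, both barriers taken in electronic energy above the separated molecules at ωB97M-V/def2-TZVP//B3LYP-D3(BJ)/def2-SVP in the gas phase, came out 0.9 kcal/mol too large, which counts as a hit.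

The geometries of the two saddle points come next. For the path that joins the silylated nitrogen to the methylene carbon, the optimised structure has 2.00 Å for N7-C3 and 2.21 Å for N6-C2 at the transition state of the substituted carbon at terminal nitrogen path. A word on definitions is needed here: bond orders are Wiberg bond orders in the IAO basis, at B3LYP-D3(BJ)/def2-SVP. By that yardstick N7-C3 stands at 45% of its change in bond order at the transition state of the substituted carbon at terminal nitrogen path, and N6-C2 stands at 35% of its change in bond order. As to its place along the path, the transition state of the substituted carbon at terminal nitrogen path is early.

The rival saddle point shows 2.15 Å for N7-C2 and 1.97 Å for N6-C3 at the transition state of the substituted carbon at substituted nitrogen path. Here N6-C3 stands at 47% of its change in bond order, and N7-C2 stands at 35% of its change in bond order. In the calculation the transition state of the substituted carbon at substituted nitrogen path is central.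

What about the energy released on ring closure? Set side by side, the reaction energy in electronic energy between the separate, relaxed molecules of the two sides at ωB97M-V/def2-TZVP//B3LYP-D3(BJ)/def2-SVP in the gas phase on the substituted carbon at terminal nitrogen path, -20.2 kcal/mol, and that on the substituted carbon at substituted nitrogen path, -21.0 kcal/mol, are about the same.

The geometries' own level offers a second view of the two barriers: the barrier in electronic energy above the separated molecules at B3LYP-D3(BJ)/def2-SVP in the gas phase on the substituted carbon at substituted nitrogen path, 14.4 kcal/mol, is lower than that on the substituted carbon at terminal nitrogen path, 16.5 kcal/mol.

What is shown, then, concerns two computed barriers from a common zero. For the difference between them, the barrier in electronic energy above the separated molecules at ωB97M-V/def2-TZVP//B3LYP-D3(BJ)/def2-SVP in the gas phase of the substituted carbon at substituted nitrogen path lies 1.1 kcal/mol below that of the substituted carbon at terminal nitrogen path. Within these limits the substituted carbon at substituted nitrogen path is favoured over the substituted carbon at terminal nitrogen path, of the paths computed.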